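The groups at the reacting atoms can be read from the drawing: `C[C:5]#[N+:4][N-:7]/[C:1](C)=[N:8]/c1cc(F)cc(F)c1>>C[c:5]1[n:4][n:7][c:1](C)[n:8]1-c1cc(F)cc(F)c1`. The step drawn here, read from left to right, is a ring closure of an N-imidoyl nitrile imine to a 4H-1,2,4-triazole. In the reactant, C5 is the carbon end of the nitrile imine unit: it bears a methyl group and is joined to N4 by a triple bond. N4 carries a formal positive charge and is bonded on its other side to N7, which carries a formal negative charge. N7 is linked by a single bond to C1, the imidoyl carbon, and C1 bears another methyl group. C1 is double-bonded to N8, and N8 bears a phenyl ring with fluorine atoms at both meta positions. The atoms C5, N4, N7, C1 and N8 make up an open chain with C5 and N8 at its two ends. C5-N8 forms, and it is the one new bond of the step as drawn. It closes a five-membered ring of three nitrogen atoms and two carbon atoms. In the product, C5-N4 is drawn as a double bond in place of the triple bond. N7-C1 rises to a double bond, and C1-N8 drops to a single bond. N8 is now bonded to C1, to C5 and to the phenyl ring, and the drawn product carries no formal charge on any atom. The barriers told here are electronic energies, all at B3LYP-D3(BJ)/def2-SVP; the structures are the gas-phase ones throughout, and a solvent model is laid on them in single-point calculations; each barrier stands above the reactant at its lowest located minimum. For this step a barrier of 5.4 kcal/mol in the gas phase stands beside one of 5.9 kcal/mol in a conductor-like polarizable continuum model of toluene; the shift with the change of medium is +0.5 kcal/mol. In the class as counted, 44 steps, eight of ten shifts lie from +0.2 kcal/mol to +0.8 kcal/mol, around a median of +0.5 kcal/mol; this step is one of the counted; it lies within that span. When a further step of the class is taken up, the barrier in the conductor-like model of toluene is estimated as the one in the gas phase plus 0.5 kcal/mol; the margin that goes with the estimate is 0.3 kcal/mol, the span's greatest distance from the median; what the margin covers is the shift's spread among the counted steps, not a model's error; with 0.3 kcal/mol of margin on 0.5 kcal/mol, eight cases of ten share the sign of the shift, while its size runs from +0.2 kcal/mol to +0.8 kcal/mol. For the step at hand, 5.4 kcal/mol plus 0.5 kcal/mol gives 5.9 kcal/mol, the very value computed in the conductor-like model of toluene, to the tenth; without the 0.5 kcal/mol of the rule the gap is 0.5 kcal/mol.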